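The groups on and next to the reacting atoms can be read directly from the drawn reaction, `COC(=O)C[C:9]#[N+:6][S-:1].COC(=O)[C:5]#[C:4]C(F)(F)F>>COC(=O)C[c:9]1[n:6][s:1][c:5](C(=O)OC)[c:4]1C(F)(F)F`. The step drawn here, read from left to right, is a 1,3-dipolar cycloaddition of a nitrile sulfide to an alkyne.

In the nitrile sulfide, the chain of three atoms runs C9, N6, S1. C9 is joined to N6 by a triple bond; N6 carries a positive formal charge and S1, the terminal atom, a negative one. C9 bears a methylene group, and that methylene carbon carries a methyl ester, so the ester carbonyl stands one carbon away from C9 and has no direct bond to it. S1 and N6 bear no other substituent. The alkyne is unsymmetrically substituted. Its two carbons, C4 and C5, are joined by a triple bond; C5 bears a methyl ester directly, through the carbonyl carbon, and C4 bears a trifluoromethyl group. Neither alkyne carbon carries a hydrogen.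

Two bonds form in this step. C9-C4 forms between the carbon end of the nitrile sulfide and the alkyne carbon with the trifluoromethyl group, and S1-C5 forms between the sulfur end and the alkyne carbon with the ester. C9-N6 and C4-C5, each drawn triple in the reactants, stand as ring bonds in the drawn product. What is new in the product is a five-membered ring of C9, N6, S1, C5 and C4, with no formal charges on nitrogen or sulfur. In it C9 bears the methylene group with its ester, C5 its ester, and C4 the trifluoromethyl group.

Barriers from the complex of the two partners, in electronic energy, in the gas phase, on geometries optimised at B3LYP-D3(BJ)/def2-SVP. The barriers here count from the complex to which the two molecules first bind: at B3LYP-D3(BJ)/def2-SVP it lies 13.8 kcal/mol below them, and from them the barrier would read -2.6 kcal/mol, a negative number. One caution: in a basis of this size each partner borrows the other's basis functions once the two are close, which lowers the complex and the transition state by a few kcal/mol against the separated molecules (basis-set superposition). At B3LYP-D3(BJ)/def2-SVP this step's barrier is 11.2 kcal/mol, at B3LYP-D3(BJ)/def2-TZVP 10.4 kcal/mol: a move by -0.8 kcal/mol. The class's own record, 363 steps computed alike: a median move of +0.5 kcal/mol, eight of ten from -0.4 kcal/mol to +1.0 kcal/mol: this step lies under the lower end of that span. The class's median move, +0.5 kcal/mol, is small: what counts on a next step of this class computed alike is the allowance: the barrier at B3LYP-D3(BJ)/def2-SVP with the median added came within 0.9 kcal/mol of the barrier at B3LYP-D3(BJ)/def2-TZVP in eight of ten or more of these steps. For this step the sum is 11.7 kcal/mol and the barrier at B3LYP-D3(BJ)/def2-TZVP 10.4 kcal/mol: 1.3 kcal/mol apart, outside the allowance; without the median added the miss is 0.8 kcal/mol; this step is itself among the 363 steps counted.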